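A: On seeing `n1cc(cc([c:9]1[Cl:6])CCc1ccncc1)OC[C@@H]1CCCN1.Fc1cc[c:5](cc1)[O-:3]>>[Cl-:6].c1(OC[C@@H]2CCCN2)cc([c:9]([O:3][c:5]2ccc(F)cc2)nc1)CCc1ccncc1`, the forecaster reasoned that a ring with only one aza activator would allow no stable intermediate in the gas phase.

B: What is the step, as drawn?

A: What happens here is an attack of an anion at a halogen-bearing aromatic carbon.

B: What went into the forecast of the barrier?

A: It expected the ring nitrogen next to C9 to help by taking up charge. It argued that the other groups would work against the reaction. The ether oxygen was thought to donate onto a ring carbon gaining negative charge, and that should destabilise the transition state. The alkyl chain should donate mildly. The phenoxide was expected to be a weak nucleophile, its charge being delocalised.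

B: Anything in the reactants themselves?

A: The forecaster assumed that the hydrogen on the pyrrolidine nitrogen would cling to the phenoxide oxygen. It reasoned that this contact would have to be lost or distorted to reach C9. That should raise the barrier considerably.

B: And the geometry?

A: The forecaster inferred from a weak nucleophile and a poorly activated ring that C9-O3 would be clearly formed at the saddle point, though longer than a normal single bond. It expected Cl6-C9 to be stretched beyond its usual length, with chloride a reasonable leaving group and no stable intermediate.

B: Then to the calculation.

A: The scale is gas-phase electronic energy, from the two partners' complex. Behind energies and structures stands OrbMol v2 (a neural network potential).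

B: How high is the step?

A: The calculation gives a 22.9 kcal/mol barrier. The blind forecast of 24.0 kcal/mol for the barrier was 1.1 kcal/mol too high. Next comes a -17.3 kcal/mol reaction energy, between the minima at either end, where the products stay together as one complex. The barrier starts from a single arrangement and conformer of the partners, and a lower one is not ruled out.

B: What do the bonds look like at the transition state?

A: Bond orders (Wiberg) and charges are from GFN2-xTB. The computed structure has a C9-O3 bond order of 0.57 at the saddle, a Cl6-C9 bond order of 0.81 and a C5-O3 bond order of 1.15.

B: And the two partners?

A: The substrate has taken up electron density at the transition state, and the 4-fluorophenoxide has given up electron density at the saddle point.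

B: Now the distances, beginning with the bond to oxygen.

A: The computed structures show C9-O3 measuring 1.37 Å in the path's last minimum and a C9-O3 distance of 1.71 Å in the transition structure. The forecast of 1.87 Å for C9-O3 lay 0.16 Å too long.

B: And the bond to chlorine?

A: Here the structures have a Cl6-C9 distance of 1.76 Å at the path's start and a Cl6-C9 distance of 1.86 Å at the saddle point. The forecast of 2.13 Å for Cl6-C9 came out 0.27 Å too long. The potential was fitted to ωB97M-V in def2-TZVPD. To agree with DFT on like steps, the energy of the saddle point was lowered by three tenths of a kcal/mol.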